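What becomes of this azide on its chain of three carbons, and how far does its barrier depend on the kind of calculation?

Begin with the groups as drawn in the reactant, `c1coc(/[CH:2]=[CH:1]/[CH2:8][N:7]=[N+:6]=[N-:9])c1`: a furan ring sits on C2, a hydrogen on C1, and the azide group on C8, a methylene next to C1. The product as drawn is `c1coc([C@@H:2]([N:9]=[N+:6]=[N-:7])[CH:1]=[CH2:8])c1`. As drawn, from left to right, this step is a [3,3]-sigmatropic shift of an allylic azide (Winstein rearrangement).

Now take the reactant atom by atom. C2 and C1 share a double bond, and each carries one hydrogen. C2 is also joined to the furan ring at the ring carbon next to the oxygen; that ring has five atoms, and none of its bonds stands among those that change. C1 is joined to C8, which carries two hydrogens and N7. The azide is a chain of three nitrogens, N7, N6 and N9, and it is drawn with two double bonds on both sides of the arrow. In the reactant, N6 in the middle has a formal positive charge, and N9 at the free end has a formal negative charge.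

Now the changes. The N9-C2 bond forms and the N7-C8 bond breaks. C8-C1 rises to a double bond and C1-C2 drops to a single bond. In the product, C2 bears the furan ring, a hydrogen and N9, and it is a stereocentre, drawn with one configuration. C1 and C8 make up a vinyl group with a methylene end, and N7 is now the free end of the azide, with the formal negative charge.

Gas phase, electronic energies, barriers from the reactant at its lowest located minimum; the geometries come from B3LYP-D3(BJ)/def2-SVP. 27.7 kcal/mol at B3LYP/def2-SVP, 25.2 kcal/mol at B3LYP-D3(BJ)/def2-SVP: this step's barrier moves by -2.5 kcal/mol between the two. Of its class 46 steps are computed alike: for them that move has a median of -2.7 kcal/mol, and eight of ten lie between -2.9 kcal/mol and -2.3 kcal/mol: this step lies inside that span. The barrier at B3LYP/def2-SVP with the class's median added came within 0.4 kcal/mol of the barrier at B3LYP-D3(BJ)/def2-SVP in eight of ten or more of these steps: allow for as much on a next step of the class. This step's own sum, 25.0 kcal/mol, misses its barrier at B3LYP-D3(BJ)/def2-SVP by 0.2 kcal/mol: within the allowance; with nothing added the two barriers lie 2.5 kcal/mol apart; this step is itself among the 46 steps counted.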